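In `CC(C(C)C)=[C:1]=[O:4].CO[C:8](C)=[C:6]=O>>CO[C@:8]1(C)/[C:1](=C(\C)C(C)C)[O:4][C:6]1=O`, which bonds have to be made and broken: are C8-C1 and C6-O4 the new ones, and what becomes of C8-C6 and C1-O4?

As drawn, from left to right, this step is a [2+2] cycloaddition of two ketenes to a 4-alkylidene beta-lactone (the diketene type).

Yes, and all of it can be read from the drawing. On the left stand two separate ketenes, each a chain of three atoms joined by two double bonds. One has C1 as its central carbon, double-bonded to O4 at one end and, at the other, to a carbon that carries a methyl group and an isopropyl group. The other has C6 as its central carbon and C8 as its terminal carbon, and C8 carries a methoxy group and a methyl group. C8-C1 forms, a new carbon-carbon bond between the two molecules. C6-O4 forms, a new bond from the central carbon of one ketene to the oxygen of the other. C8-C6 drops to a single bond, and C1-O4 drops to a single bond as well. On the right stands one molecule, `CO[C@@:8]1(C)[C:6](=O)[O:4]/[C:1]1=C(/C)C(C)C`, built on a four-membered ring of three carbons and one oxygen. C8 now has four single bonds and is a stereocentre, drawn with one definite configuration. C1 is a ring carbon with a double bond pointing out of the ring, and that double bond is drawn with a definite geometry.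

The class is one in which two molecules become one; both reaction energies are differences between the separate, relaxed molecules of the two sides, product side less reactant side; the level is B3LYP-D3(BJ)/def2-SVP in the gas phase, for geometries and harmonic frequencies too. This step's reaction energy is -43.1 kcal/mol in electronic energy and -39.2 kcal/mol with zero-point energy: a correction of +3.9 kcal/mol. Every vibration keeps some energy even at absolute zero, its zero-point energy; one molecule made from two has more vibrations than the two had together. Over 22,029 computed steps of every class in which two molecules become one (up to 28 non-hydrogen atoms), +4.5 kcal/mol is the median correction, and from +3.4 kcal/mol to +5.6 kcal/mol lie four in five; for a similar step of a class not counted here: add 4.5 kcal/mol to its electronic reaction energy; margin 1.1 kcal/mol. That count is mostly of cycloadditions, though, and a whole class of any kind can lie outside its margin. +4.1 kcal/mol is the median correction of 134 counted steps of this one class; four in five of them lie from +3.8 kcal/mol to +4.7 kcal/mol; this step's own correction lies inside that range. The class's rule gives a further step's reaction energy with zero-point energy as its electronic reaction energy plus 4.1 kcal/mol, give or take 0.6 kcal/mol, as far as that range reaches from the median; a margin here is on the correction alone, not on the reaction energy's own accuracy. The coarser rule, worked on this step, gives -38.6 kcal/mol where the calculation has -39.2 kcal/mol: 0.6 kcal/mol apart, inside the coarser rule's margin of 1.1 kcal/mol. The class's rule yields -43.1 kcal/mol plus 4.1 kcal/mol, that is -39.0 kcal/mol, and leaves 0.2 kcal/mol to the computed -39.2 kcal/mol: inside the class's margin of 0.6 kcal/mol; of the two the class's rule lands nearer.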